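Where does the saddle point of this step lie along its path, and how does that place compare with other steps of the same class?

Let us begin at the reactant end of the path, before any bond has started to change, and read what is there. The reaction as drawn is `COC(=O)[c:4]1c(=O)o[cH:8][cH:7][cH:6]1.c1coc([CH:9]=[CH2:5])c1>>COC(=O)[C@@:4]12C(=O)O[C@@H:8]([CH:7]=[CH:6]1)[C@H:9](c1ccco1)[CH2:5]2`.

As drawn, from left to right, this step is a Diels-Alder reaction of a 2-pyrone with an alkene.

At this end there are two separate molecules. The partner `COC(=O)[c:4]1[cH:6][cH:7][cH:8]oc1=O` is a six-membered ring of five carbons and one oxygen. The ring oxygen is bonded on one side to C8 and on the other to a carbonyl carbon, so the ring contains a lactone. That carbonyl carbon is bonded to C4. The other way round the ring, C4 is joined to C6, C6 to C7 and C7 to C8. In a drawing with localised bonds, C4-C6 and C7-C8 are double bonds and C6-C7 is a single bond.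

Now look at what sits on the reacting atoms. C4 carries the methyl ester group and has the lactone carbonyl as its ring neighbour. C8 carries one hydrogen and has the ring oxygen as its neighbour. C6 and C7 each carry one hydrogen.

The partner `[CH2:5]=[CH:9]c1ccco1` is a furan ring with a vinyl group on the carbon next to the furan oxygen. C9 is the vinyl carbon attached to the furan ring and carries one hydrogen. C5 is the methylene end of the vinyl group.

Two bonds form, C4-C5 and C8-C9. The methylene end C5 joins the ester-bearing carbon, and C9, with its furan ring, joins the carbon next to the ring oxygen. C4-C6 drops to a single bond, C7-C8 drops to a single bond, and C5-C9 drops to a single bond. C6-C7 rises to a double bond.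

This leads to `COC(=O)[C@:4]12[CH:6]=[CH:7][C@H:8](OC1=O)[C@H:9](c1ccco1)[CH2:5]2`. In it, C4 and C8 are the two ring-junction carbons, linked by three bridges: the lactone unit, the two carbons C6 and C7, and the two carbons C5 and C9. C4 now holds the ester group, the lactone carbonyl, C5 and C6. C9 keeps the furan ring and its hydrogen.

How far a bond has come means the share that it has made of its change in Wiberg bond order between the path's two ends; energies are electronic, at B3LYP-D3(BJ)/def2-SVP, in the gas phase, counted from the complex of the two partners.

24.8 kcal/mol up to the saddle point, -12.4 kcal/mol from end to end of the path.

The saddle point in numbers: C4-C5 2.14 Å (bond order 0.43) and C8-C9 2.22 Å (bond order 0.36).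

There the two forming bonds have come 42% of their way on the mean; in its class, 181 steps computed alike, the median is 40% and eight of ten lie between 37% and 43%: this step lies at the upper edge of that span, within a point of its end.

These steps split at their median reaction energy, -14.4 kcal/mol: the more downhill half has its saddle points at a median of 40%, the other half at 41%: within a point of each other: in this class the two halves do not part; this step is of the less downhill half.

Three classes computed alike, in the order of their median reaction energies, each with that median and with the median of how far the bonds have come at its saddle points: 292 steps of the kind a [4+2] cycloaddition of an alpha-oxoketene with an alkyne to a 4H-pyran-4-one: -58.4 kcal/mol, 24%; this step's own class, 181 steps: -14.4 kcal/mol, 40%; 709 steps of the kind an electrocyclic ring opening of a cyclobutenone to a vinylketene: -1.0 kcal/mol, 59%.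

Eight of ten or more of the steps of this step's class keep within 3 points of its median; allow for as much on a next step of the class. On the same geometries the more reliable ωB97M-V/def2-TZVP gives this step a reaction energy of -21.8 kcal/mol. At ωB97M-V/def2-TZVP the median reaction energy for this step's class would be about -21 kcal/mol in place of -14.4 kcal/mol.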